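What can be read off the drawing alone? The reactant `O[c:9]1[c:5](O)[c:6](O)[nH][cH:1]1` is a five-membered ring holding one nitrogen. C6 and C1 are the two carbons joined to that nitrogen. C6 bears a hydroxyl group and C1 bears a hydrogen. C5 and C9, the other two ring carbons, each bear a hydroxyl group as well. In the product `O[C:9]1=[C:5](O)[C:6]2(O)N[CH:1]12` the new bond C6-C1 forms across the ring, so the nitrogen, C6 and C1 now make a three-membered ring, joined along that bond to a four-membered ring of C1, C9, C5 and C6. The one carbon-carbon double bond still drawn lies between C5 and C9.

What would one guess from this much? The forecaster reasoned that the reactant gives up the delocalization of its ring and that the product takes on two small fused rings. It reasoned that the three hydroxyl groups stabilize the reactant more than the product, so the barrier should lie well above the usual pericyclic values. The forecaster argued that a product lying so high in energy should pull the transition state toward itself, so it expected a short C6-C1 distance at the top. The forecaster thought that one bond-forming event, with no intermediate and no proton moving, should give a path with nothing hidden in it.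

None of this can be weighed until the conventions are fixed. For the energies, barriers are counted from the minimum at the reactant end of the path; unless something else is named they are given in electronic energy, in the gas phase, at B3LYP-D3(BJ)/def2-SVP. For the bonds, the bond orders are of Wiberg's kind, in the IAO basis.

Where does the top of the path stand, and how close are the two carbons there? The calculation finds that 31% into the stretch of the path in which the bonds change, the electronic energy at B3LYP-D3(BJ)/def2-SVP in the gas phase stands at 90.1 kcal/mol above the minimum at the reactant end of the path; C6-C1 is 1.98 Å long (bond order 0.44). On the position: the blind forecast that the transition state would be late does not hold: judged by how far the bond changes have come, the transition state is early.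

How high is that top as a barrier? The calculation gives a barrier of 90.1 kcal/mol in electronic energy above the minimum at the reactant end of the path at B3LYP-D3(BJ)/def2-SVP in the gas phase. On the same geometries, the second method gives a barrier of 87.0 kcal/mol in electronic energy above the minimum at the reactant end of the path at ωB97M-V/def2-TZVP//B3LYP-D3(BJ)/def2-SVP in the gas phase. On the height: the blind forecast of 68.0 kcal/mol for the barrier in electronic energy above the minimum at the reactant end of the path at B3LYP-D3(BJ)/def2-SVP in the gas phase came out 22.1 kcal/mol too low.

What is left to ask concerns the far side of the top. There the things to look at are the distance between the two carbons beside nitrogen and the energy that goes with it. The calculation finds that 72% into the stretch of the path in which the bonds change, the electronic energy at B3LYP-D3(BJ)/def2-SVP in the gas phase stands at 82.6 kcal/mol above the minimum at the reactant end of the path; C6-C1 is 1.70 Å long (bond order 0.75).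

Does anything interrupt the path on the way? On its shape: the blind forecast that the path would run in one stage holds: the path has a single stage.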